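`[H]/N=[CH:5]\C.[H]/N=[C:8](/C)[N:4](C)C`

Four atoms make the ring at the saddle point, C5, H5, N4 and C8, and the reaction they belong to is drawn as `[H]/N=[CH:5]\C.[H]/N=[C:8](/C)[N:4](C)C>>C[NH:4]C.[H]/N=[C:8](C)\[C:5](C)=N\[H]`. The steps of one class all share one pattern of changing bonds between the same elements; in this step a carbon-carbon bond forms, a hydrogen-nitrogen bond forms, a carbon-hydrogen bond breaks and a carbon-nitrogen bond breaks; the members are steps that start from two molecules, taken from a public data set and computed anew. In the steps of one class the same bonds change and the same ones share an atom; the members have at most 10 non-hydrogen atoms. One molecule, `[H]/N=[CH:5]\C`, is the imine of acetaldehyde. Its carbon C5 carries a methyl group, the hydrogen H5 and a double bond to a nitrogen that bears one hydrogen. The other molecule, `[H]/N=[C:8](/C)[N:4](C)C`, is an amidine. Its carbon C8 carries a methyl group, a double bond to a nitrogen that bears one hydrogen, and a single bond to N4. N4 bears two methyl groups beside that bond to C8. Neither molecule carries a formal charge. On the imine side, the C5-H5 bond breaks. On the amidine side, the N4-C8 bond breaks. The N4-H5 bond forms, and the C8-C5 bond forms. New on one side is dimethylamine, `C[NH:4]C`, in which N4 now bears the former H5 and its two methyl groups. New on the other is `[H]/N=[C:8](C)\[C:5](C)=N\[H]`, in which C5 and C8 are directly joined, each bearing a methyl group and a double bond to a nitrogen that bears one hydrogen. B3LYP-D3(BJ)/def2-SVP for energies, geometries and harmonic frequencies alike, ideal gases at 298.15 K and 1 atm each; in this class two molecules meet at the saddle point, and barriers count from the separated molecules. To the electronic barrier are added the changes in zero-point energy and thermal enthalpy and the entropy term, which is minus the temperature times the change in entropy. The electronic barrier of this step, 66.5 kcal/mol, becomes 78.3 kcal/mol in free energy: the correction amounts to +11.8 kcal/mol. +12.9 kcal/mol is the entropy term by itself: where two molecules moved and turned freely, one unit does so at the saddle point, and the rest has become vibration. +9.7 kcal/mol is the median correction over 130 of the class's steps, and +8.3 kcal/mol to +11.2 kcal/mol holds four in five of them; the step told here lies over that range. To estimate a further step of this class, add 9.7 kcal/mol to its electronic barrier and expect to be within 1.5 kcal/mol, as for at least four in five counted steps. The rule's answer for this step is 76.2 kcal/mol, the calculated barrier 78.3 kcal/mol; they part by 2.1 kcal/mol: outside the margin.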